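In the reaction `Cl[C:6]#[N+:7][N-:8]c1ccccc1.COC(OC)[C:4]#[CH:2]>>COC(OC)[c:4]1[c:6](Cl)[n:7][n:8](-c2ccccc2)[cH:2]1`, chlorine sits on C6 and a phenyl group sits on N8, with N7 between them. N7 bears the formal positive charge and N8 the formal negative one. On the alkyne, C4 carries the dimethyl acetal group and C2 carries a hydrogen. As drawn, from left to right, this step is a 1,3-dipolar cycloaddition of a nitrile imine to an alkyne. Bonds C6-C4 and N8-C2 form in the same step, and a five-membered ring closes.

From these structures the forecaster reasoned that chlorine on C6 would speed the addition somewhat. It expected the phenyl group on N8 to delocalize the dipole and raise the barrier slightly. The forecaster reasoned that neither partner carried a strong conjugating activator, so the barrier should lie somewhat above that of a strongly activated dipolarophile. The forecaster also reasoned that a triple bond and a cumulated dipole would give way to two sigma bonds and a new ring, and it expected a large negative reaction energy.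

For the energies that follow, the level is ωB97M-V/def2-TZVP//B3LYP-D3(BJ)/def2-SVP in the gas phase and the energies are given in electronic energy, unless something else is named; a barrier is counted from the separated molecules. The addition faces a 3.6 kcal/mol barrier in electronic energy above the separated molecules at ωB97M-V/def2-TZVP//B3LYP-D3(BJ)/def2-SVP in the gas phase. For the height of the saddle point, the blind forecast of 13.0 kcal/mol for the barrier in electronic energy above the separated molecules at ωB97M-V/def2-TZVP//B3LYP-D3(BJ)/def2-SVP in the gas phase was 9.4 kcal/mol too high.

The same saddle point can be quoted in other kinds of energy. Zero-point energy brings a 4.0 kcal/mol barrier in electronic energy with zero-point energy above the separated molecules at ωB97M-V/def2-TZVP//B3LYP-D3(BJ)/def2-SVP in the gas phase. The enthalpy count gives a 3.9 kcal/mol barrier in enthalpy above the separated molecules at ωB97M-V/def2-TZVP//B3LYP-D3(BJ)/def2-SVP in the gas phase. The harmonic free-energy count gives a 16.3 kcal/mol barrier in free energy (harmonic, 1 atm) above the separated molecules at ωB97M-V/def2-TZVP//B3LYP-D3(BJ)/def2-SVP in the gas phase. The treatment of low modes after Grimme gives each vibration an entropy between that of a harmonic oscillator and that of a free rotor, closer to the rotor the softer the vibration, while zero-point energy and enthalpy stay harmonic. That treatment yields a 17.8 kcal/mol barrier in free energy (low modes after Grimme, 1 atm) above the separated molecules at ωB97M-V/def2-TZVP//B3LYP-D3(BJ)/def2-SVP in the gas phase. A change of standard state brings a 14.4 kcal/mol barrier in free energy (harmonic, 1 M) above the separated molecules at ωB97M-V/def2-TZVP//B3LYP-D3(BJ)/def2-SVP in the gas phase. With the low-mode treatment, the same standard state brings a 15.9 kcal/mol barrier in free energy (low modes after Grimme, 1 M) above the separated molecules at ωB97M-V/def2-TZVP//B3LYP-D3(BJ)/def2-SVP in the gas phase.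

Up to this point the count has started from the separated molecules. The complex of the two partners offers a second starting point, and from it the step shows a 9.7 kcal/mol barrier in electronic energy above the complex of the two partners at ωB97M-V/def2-TZVP//B3LYP-D3(BJ)/def2-SVP in the gas phase. The free-energy count from that zero shows an 11.0 kcal/mol barrier in free energy (harmonic, 1 atm) above the complex of the two partners at ωB97M-V/def2-TZVP//B3LYP-D3(BJ)/def2-SVP in the gas phase. The two zeros can also be set against each other directly. Counted from the complex of the two partners the barrier in electronic energy at B3LYP-D3(BJ)/def2-SVP in the gas phase is 8.9 kcal/mol higher than counted from the separated molecules. The depth of the complex is no sharp number here: in a double-zeta basis close partners borrow each other's basis functions, and that lowers both the complex and the transition state by a few kcal/mol against the separated molecules.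

There remains the question of where the step leads. The step has a reaction energy of -106.3 kcal/mol in electronic energy between the minima at the two ends of the path at B3LYP-D3(BJ)/def2-SVP in the gas phase. The path closes with a reaction energy of -112.1 kcal/mol in electronic energy between the minima at the two ends of the path at ωB97M-V/def2-TZVP//B3LYP-D3(BJ)/def2-SVP in the gas phase. The full reaction has a reaction energy of -119.0 kcal/mol in electronic energy between the separate, relaxed molecules of the two sides at ωB97M-V/def2-TZVP//B3LYP-D3(BJ)/def2-SVP in the gas phase. The blind forecast of -72.0 kcal/mol for the reaction energy in electronic energy between the separate, relaxed molecules of the two sides at ωB97M-V/def2-TZVP//B3LYP-D3(BJ)/def2-SVP in the gas phase was 47.0 kcal/mol too high.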